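What separates the two computed barriers of this step, and what do I allow for on a next step of its class?

Start from the drawing, `COc1cccc(/[CH:4]=[CH:5]\[CH2:8][N:6]=[N+:2]=[N-:9])c1>>COc1cccc([C@H:4]([CH:5]=[CH2:8])[N:9]=[N+:2]=[N-:6])c1`. C4 carries one hydrogen and an aryl ring with a methoxy group meta to the chain, and it is joined to C5 by a double bond drawn cis. C5 bears one hydrogen and links on to C8, a methylene carbon, and the azide hangs from C8 through N6. The central nitrogen N2 has the formal positive charge, and the terminal nitrogen N9 has the formal negative one.

The step drawn here, read from left to right, is a [3,3]-sigmatropic shift of an allylic azide (Winstein rearrangement).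

Among these atoms, N9-C4 forms, N6-C8 breaks, C4-C5 drops to a single bond and C8-C5 rises to a double bond. The product has a terminal vinyl group, made up of C5 and C8, on C4. C4 is now a stereocentre bearing hydrogen, the aryl ring, that vinyl group and the azide through N9, and N6 is the terminal nitrogen with the formal negative charge.

The geometries come from B3LYP-D3(BJ)/def2-SVP; the barriers, electronic energies in the gas phase, count from the reactant at its lowest located minimum. -1.7 kcal/mol: by so much this step's barrier moves from B3LYP/def2-SVP, 28.6 kcal/mol, to B3LYP-D3(BJ)/def2-SVP, 26.9 kcal/mol. That move has a median of -2.7 kcal/mol in its class (71 steps computed alike) and runs from -3.1 kcal/mol to -2.0 kcal/mol in eight of ten: this step lies over the upper end of that span. With the median of the class added, the barrier at B3LYP/def2-SVP met the one at B3LYP-D3(BJ)/def2-SVP within 0.7 kcal/mol in eight of ten or more of the counted steps; the same sum and allowance serve for a next step computed alike. Left as it stands, this step's 28.6 kcal/mol at B3LYP/def2-SVP lies 1.7 kcal/mol from its barrier at B3LYP-D3(BJ)/def2-SVP; the sum with the median, 25.9 kcal/mol, is 1.0 kcal/mol off, outside the allowance. This step does not belong to the 71 steps counted.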